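Start with the drawing: `Fc1cc(F)cc([C:8]#[N+:9][CH-:3][C:1](C(F)(F)F)=[O:4])c1>>Fc1cc(F)cc(-[c:8]2[o:4][c:1](C(F)(F)F)[cH:3][n:9]2)c1`. C8 carries a phenyl ring with two fluorines on it and is joined to N9 by a triple bond. N9 bears the formal positive charge. Next to it, C3 bears the formal negative charge and a single hydrogen. C3 is bonded to C1, and C1 carries a trifluoromethyl group and the carbonyl oxygen O4. So the aryl ring sits on one end of the chain and the trifluoromethyl group sits next to the other end, on the carbon that holds O4.

The step drawn here, read from left to right, is a ring closure of a C-acyl nitrile ylide to an oxazole.

The product holds a five-membered ring with one oxygen and one nitrogen in it. C8-O4 is the one bond that forms. With the product drawn in alternating bonds, the rest is a reshuffle: C8-N9 goes from triple to double, C1-O4 drops to a single bond, and C3-C1 gains double-bond character.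

That leaves several open questions for a chemist looking at the drawing. How close are C8 and O4 at the transition state? How far has the new bond come there? Have the three other bonds moved by then? Does charge shift between the two atoms that meet?

The bond orders are of Wiberg's kind, in the IAO basis and the charges are IAO charges, at B3LYP-D3(BJ)/def2-SVP.

The optimised transition state has C8-O4 at 2.49 Å at the transition state, and the finished ring has C8-O4 at 1.36 Å at the product end of the path. In the calculation the new link carries a C8-O4 bond order of 0.17 at the transition state, and C8-O4 has made 10% of its change in bond order. The three other bonds at that point show a C3-C1 bond order of 1.27, a C8-N9 bond order of 2.24 and a C1-O4 bond order of 1.60. This is an early transition state.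

Now the two atoms that meet. The carbon end starts with a charge of 0.19 e on C8 at the reactant end of the path and reaches a charge of 0.23 e on C8 at the transition state. The oxygen end starts with a charge of -0.46 e on O4 at the reactant end of the path and reaches a charge of -0.47 e on O4 at the transition state.

How high is the climb to this point, and where does the step end? The setting, unless another is named: electronic energy, M06-2X/def2-TZVP//B3LYP-D3(BJ)/def2-SVP, the gas phase, with a barrier measured from the minimum at the reactant end of the path. The calculation gives a barrier of 2.5 kcal/mol above the minimum at the reactant end of the path, in electronic energy at M06-2X/def2-TZVP//B3LYP-D3(BJ)/def2-SVP in the gas phase. The finished ring lies at the end of the path, with a reaction energy that comes to -45.4 kcal/mol between the minima at the two ends of the path, in electronic energy at M06-2X/def2-TZVP//B3LYP-D3(BJ)/def2-SVP in the gas phase.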